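In `[CH:9]#[N+:4][CH2-:3].COC(OC)[CH:8]=[C:5](C)C>>COC(OC)[C@@H:8]1[CH2:3][N:4]=[CH:9][C:5]1(C)C` I have to make two bonds, C9-C5 and C3-C8. Neither molecule loses an atom. C5-C8 drops to a single bond, and N4-C9 drops from a triple to a double bond. I read the pieces off one at a time. C3 is the methylene end of `[CH:9]#[N+:4][CH2-:3]`, with the formal minus charge. N4 carries the formal plus charge. C9 is the terminal carbon on the other side of N4. The alkene `COC([CH:8]=[C:5](C)C)OC` brings C8 and C5. C5 carries two methyl groups. C8 carries one hydrogen and the dimethoxymethyl group. The product `COC(OC)[C@@H]1CN=CC1(C)C` has a five-membered ring.

Now the one change. I swap the dimethoxymethyl group on C8 for a tert-butyl group, and the alkene becomes `C[C:5](C)=[CH:8]C(C)(C)C`. The other molecule stays as it was. The swapped group sits directly on C8, an atom that gains a bond, C3-C8. C5 keeps its two methyl groups in both members, and it gains C9-C5.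

That leaves me with three open questions. What does the swap do to the barrier? Does C3-C8, the bond at the changed atom, stand differently against C9-C5 in the two members? Where does each member end up?

I need energies now. Unless the sentence names something else, read every energy as electronic energy at ωB97M-V/def2-TZVP on geometries from B3LYP-D3(BJ)/def2-SVP in the gas phase and every barrier as measured from the separated molecules. I settle the barrier straight away. From the dimethoxymethyl member to the tert-butyl member the barrier in electronic energy above the separated molecules at ωB97M-V/def2-TZVP//B3LYP-D3(BJ)/def2-SVP in the gas phase goes up by 4.3 kcal/mol, from 7.6 kcal/mol to 11.9 kcal/mol.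

Now I go to each transition state, one member at a time. The bond orders are of Wiberg's kind, in the IAO basis, at B3LYP-D3(BJ)/def2-SVP. I start from C3-C8, the bond on the changed atom, and hold it against C9-C5. At the transition state of the dimethoxymethyl member, C9-C5 and C3-C8 are about equally far along. I ask the same of the tert-butyl member. C9-C5 and C3-C8 are about equally far along at the transition state of the tert-butyl member.

Where on the path do the two saddle points stand? The transition state is early in both members. I set the two members side by side, bond by bond. The two members are about the same in the mean share of their change in bond order that the two forming bonds have made, the share of its change in bond order that C9-C5 has made, the share of its change in bond order that C3-C8 has made and the synchronicity, all at the transition state.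

Then I go to the end of the path, with the ring closed in each product. The reaction energy in electronic energy between the separate, relaxed molecules of the two sides at ωB97M-V/def2-TZVP//B3LYP-D3(BJ)/def2-SVP in the gas phase for the tert-butyl member, -73.7 kcal/mol, is higher than that for the dimethoxymethyl member, -76.8 kcal/mol.

One thing remains, the barriers from the method that built the geometries. The barrier in electronic energy above the separated molecules at B3LYP-D3(BJ)/def2-SVP in the gas phase for the tert-butyl member, 9.1 kcal/mol, is higher than that for the dimethoxymethyl member, 5.2 kcal/mol.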